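In `C/[CH:3]=[NH+:9]\[CH-:6]N.C[CH:8](C)O>>C[CH2:3][NH:9][CH:6](N)[C:8](C)(C)O`, a methyl group and a hydrogen sit on C3, which is double-bonded to N9. N9 carries a hydrogen and a formal positive charge, and its other neighbour, C6, carries a hydrogen, an amino group and a formal negative charge. The second molecule, `C[CH:8](C)O`, is a secondary alcohol: C8 bears two methyl groups, a hydroxyl group and the hydrogen H8. The steps classed with this one are steps that start from two molecules, taken from a public data set and computed anew; they share one pattern of bonds with it: a carbon-carbon bond forms, a carbon-hydrogen bond forms, a carbon-hydrogen bond breaks and a carbon-nitrogen double bond becomes a single bond. For the class it counts which bonds change and which of them share an atom, nothing else in the molecules; no member has more than 10 non-hydrogen atoms.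

Which bonds change between these atoms? The C8-H8 bond breaks, and the former H8 is bound to C3 through a new C3-H8 bond. C8 and C6 are joined by the new bond C8-C6. The C3-N9 bond drops to a single bond.

What shape do the reacting atoms take at the saddle point? There they form a ring of five atoms.

What is new in the product? In `C[CH2:3][NH:9][CH:6](N)[C:8](C)(C)O`, C3 carries two hydrogens and its methyl group, an ethyl group on N9. N9 is a neutral amine nitrogen. C6 is neutral and bears the new bond to C8, which now carries no hydrogen.

The geometries come from B3LYP-D3(BJ)/def2-SVP; the barriers, electronic energies in the gas phase, count from the separated molecules.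

The barrier of this step: 29.0 kcal/mol at B3LYP/def2-SVP; 21.5 kcal/mol at B3LYP-D3(BJ)/def2-SVP; the move, -7.5 kcal/mol. In its class, 78 steps computed alike, the same change comes to -5.6 kcal/mol in the median and to between -7.5 kcal/mol and -4.2 kcal/mol in eight of ten: this step lies at the lower edge of that span. The barrier at B3LYP-D3(BJ)/def2-SVP of a next step computed alike is estimated by its barrier at B3LYP/def2-SVP with the class's median added, give or take 1.9 kcal/mol: eight of ten or more of the counted steps lay inside. Taken as it is, this step's barrier at B3LYP/def2-SVP misses the one at B3LYP-D3(BJ)/def2-SVP by 7.5 kcal/mol; with the median added it reads 23.4 kcal/mol and misses by 1.9 kcal/mol: within the allowance. This step is one of the 78 steps counted.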